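`CC(C)/[CH:3]=[S+:6]/[O-:5].C/[CH:2]=[CH:9]\C=O`

One molecule carries an isopropyl group on C3; C3 is doubly bonded to S6, and S6 is bonded to O5. S6 bears the formal positive charge and O5 the formal negative charge. In the other molecule, a carbon-carbon double bond joins C2 and C9, with a methyl group on C2 and a formyl group on C9. The reaction as drawn is `CC(C)/[CH:3]=[S+:6]/[O-:5].C/[CH:2]=[CH:9]\C=O>>CC(C)[C@@H:3]1[S:6][O:5][C@@H:9](C=O)[C@H:2]1C`. As drawn, from left to right, this step is a 1,3-dipolar cycloaddition of a sulfine (a thiocarbonyl oxide) to an alkene.

C3-C2 forms and O5-C9 forms, so two new bonds link the molecules. C3-S6 drops to a single bond, and C2-C9 drops to a single bond. The product has a ring of five atoms, running C3, S6, O5, C9, C2, and the formal charges are gone. C3 keeps the isopropyl group, C2 the methyl group and C9 the formyl group. The saddle point of this step is exo, with the formyl group s-cis to the C2-C9 double bond, and there the reacting atoms form a ring of five atoms.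

How high is that saddle point? From which starting point is its height counted, and what becomes of the number on a change of level? Where does the step end in energy?

Energies are given in electronic energy at ωB97M-V/def2-TZVP//B3LYP-D3(BJ)/def2-SVP in the gas phase, unless something else is named, and a barrier is counted from the separated molecules. For this step, the calculation arrives at a barrier in electronic energy above the separated molecules at ωB97M-V/def2-TZVP//B3LYP-D3(BJ)/def2-SVP in the gas phase that comes to 20.5 kcal/mol.

Seen from a second starting point, the same saddle point carries a barrier in electronic energy above the complex of the two partners at ωB97M-V/def2-TZVP//B3LYP-D3(BJ)/def2-SVP in the gas phase that comes to 26.6 kcal/mol. How far apart do the two starting points lie at the level of the geometries? Counted from the complex of the two partners the barrier in electronic energy at B3LYP-D3(BJ)/def2-SVP in the gas phase is 9.4 kcal/mol higher than counted from the separated molecules. Keep basis-set superposition in mind: with a double-zeta basis, partners that sit close use each other's basis functions, so the complex and the saddle point both come out a few kcal/mol too low relative to the separated molecules.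

Now the geometries stay as they are and only the method of the energy changes. What does each choice give? Keeping the structures of the saddle point and of the minima on both sides as B3LYP-D3(BJ)/def2-SVP gave them, the barrier in electronic energy above the separated molecules in the gas phase is 8.6 kcal/mol at B3LYP-D3(BJ)/def2-SVP, 16.4 kcal/mol at PBE0-D3(BJ)/def2-TZVP, 16.3 kcal/mol at ωB97X-D/6-311+G(d,p), 22.6 kcal/mol at ωB97X-D/def2-TZVP and 20.5 kcal/mol at ωB97M-V/def2-TZVP.

Each shift can also be read against the level of the geometries. Going from B3LYP-D3(BJ)/def2-SVP to PBE0-D3(BJ)/def2-TZVP//B3LYP-D3(BJ)/def2-SVP, in electronic energy in the gas phase, raises the barrier, counted from the separated molecules, by 7.8 kcal/mol. Likewise, going from B3LYP-D3(BJ)/def2-SVP to ωB97X-D/6-311+G(d,p)//B3LYP-D3(BJ)/def2-SVP, in electronic energy in the gas phase, raises the barrier, counted from the separated molecules, by 7.7 kcal/mol. In the same way, going from B3LYP-D3(BJ)/def2-SVP to ωB97X-D/def2-TZVP//B3LYP-D3(BJ)/def2-SVP, in electronic energy in the gas phase, raises the barrier, counted from the separated molecules, by 14.0 kcal/mol.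

There remains the far end of the path, the closed ring. The ring closure shows a -30.9 kcal/mol reaction energy in electronic energy between the minima at the two ends of the path at B3LYP-D3(BJ)/def2-SVP in the gas phase. The calculation gives a -26.9 kcal/mol reaction energy in electronic energy between the minima at the two ends of the path at ωB97M-V/def2-TZVP//B3LYP-D3(BJ)/def2-SVP in the gas phase.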